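`[H]/[N:2]=[C:9](/N)[C:5](=O)[NH:4]N`

Look at four atoms, N2, C9, C5 and N4: at the saddle point of this step they form a ring, and every bond that changes lies in that ring. You start from this reaction: `[H]/[N:2]=[C:9](/N)[C:5](=O)[NH:4]N>>N[C:9]([NH:2][NH:4]N)=[C:5]=O`. In this step a nitrogen-nitrogen bond forms, a carbon-nitrogen bond breaks, a carbon-carbon single bond becomes a double bond and a carbon-nitrogen double bond becomes a single bond; the steps of its class, steps that start from one molecule, taken from a public data set and computed anew, all share this pattern of bonds between the same elements. The class takes in which changing bonds share an atom and leaves out all else in a structure; in size the members go up to 9 non-hydrogen atoms. What is the reactant? `[H]/[N:2]=[C:9](/N)[C:5](=O)[NH:4]N` is one molecule with a backbone of two carbons. C9 is an amidine carbon: it bears the imine nitrogen N2, which carries one hydrogen, and an amino group. Its neighbour C5 is a carbonyl carbon, and C5 is bonded to N4 of a hydrazide unit, where N4 carries one hydrogen and a terminal amino group. Which atoms have to meet? N2 and N4, one on each end of the carbon backbone. The N4-N2 bond forms and the N4-C5 bond breaks. C5-C9 rises to a double bond, and C9-N2 drops to a single bond. And what do you get? `N[NH:4][NH:2][C:9](N)=[C:5]=O` holds a new chain of three nitrogens, N2, N4 and the terminal amino nitrogen, bound to C9 through N2. C9 now bears that chain and the amino group. C5 bears only its oxygen and C9, each by a double bond: a ketene unit. One level throughout, B3LYP-D3(BJ)/def2-SVP, geometries and harmonic frequencies included; 298.15 K, an ideal gas at 1 atm; in this class one molecule passes through the saddle point; each barrier is taken from the minimum at the reactant end of the path. To reach a free energy of activation the electronic barrier is corrected for zero-point energy, for thermal enthalpy and, through minus the temperature times its change, for entropy. For this step the calculation gives 89.1 kcal/mol in electronic energy and 88.4 kcal/mol in free energy: its correction is -0.7 kcal/mol. Four in five of 56 counted steps of the class show a correction from -2.5 kcal/mol to -0.6 kcal/mol, median -1.5 kcal/mol; this step's correction lies inside that range. Taking 1.5 kcal/mol off the electronic barrier of each of these steps gave the one in free energy to within 1.0 kcal/mol in at least four cases in five: the margin to keep. Here: 87.6 kcal/mol with the median correction, 88.4 kcal/mol by the calculation: 0.8 kcal/mol apart, inside the margin.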